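How high is the barrier when a cobalt hydride takes up its own alkene? Here is the step: `[CoH:5]<-1(<-[P:6](c2ccccc2)(c2ccccc2)c2ccccc2)(<-[C-:4]#[O+])(<-[CH:1](=[CH2:2]1)Cn1c2c(c(=O)n(C)c1=O)nc[nH]2)<-[C-]#[O+]>>[Co:5](<-[P:6](c1ccccc1)(c1ccccc1)c1ccccc1)(<-[C-]#[O+])(<-[C-:4]#[O+])[C@H:1](Cn1c(n(C)c(c2c1[nH]cn2)=O)=O)[CH3:2]`. An arrow in the drawing marks a ligand atom that lends electrons to the metal, and arrows from neighbouring carbons stand for one side-on hold. The ligands of Co5 at the start include triphenylphosphine and two carbon monoxide ligands. H5 sits directly on Co5, and the alkene C1-C2 sits side-on on the same metal. At C1, a methylene group links the alkene to a ring nitrogen of a methylated xanthine, a fused bicyclic unit that stays out of the action. What happens here is an insertion of an alkene into a cobalt-hydrogen bond that gives the branched alkyl. C2-H5 forms, and Co5-H5 and Co5-C2 pass into an agostic contact. Both geometries and energies were taken from a neural network potential, OrbMol v2; OrbMol v2 approximates ωB97M-V/def2-TZVPD, and a small network taught at that level on like steps corrected energies and geometries alike. The complex was taken as a singlet throughout.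

The forecaster saw the drawing, the kind of step, the method and a note on the starting form, but no number. The forecaster read the start as a saturated metal, with the alkene lying in the plane of the carbonyls. It reasoned that the alkene had to turn a long way before C2 could reach H5, and it judged that the lost back-donation from a phosphine-enriched metal made up a large share of the barrier. It expected the transfer itself to be easy, with H5 small and mobile and its bond to Co5 weakened by the strong donor opposite. At the saddle point it pictured H5 still near the metal on a slightly stretched bond, with C2 coming in to form a three-centre arrangement. It expected a moderate barrier, with the bulky triphenylphosphine and the substituted C1 adding a little to the cost of turning. For the product it reasoned that the new methyl group could return an agostic contact to an electron-poor metal, yet it judged that the trade of bonds and the lost saturation left the step slightly uphill.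

Barriers count from the first minimum, as gas-phase electronic energy. The step carries a barrier that comes to 11.6 kcal/mol. The path started from a single starting conformer. The guess for the barrier, 13.0 kcal/mol, turned out 1.4 kcal/mol too high. Counted from the start, the final form is 2.4 kcal/mol higher, and the second minimum faces an activation barrier of 9.2 kcal/mol for the way back. For end minus start the guess came to 3.0 kcal/mol, 0.6 kcal/mol too high.

Now the geometry. At the saddle point C2-H5 is 1.63 Å, in the second minimum 1.16 Å. For C2-H5 at the saddle point the guess came to 1.70 Å, 0.07 Å too long. Co5-H5 stands at 1.49 Å at the saddle, against 1.46 Å in the first minimum and 1.75 Å in the second minimum. On Co5-H5 in the transition structure the forecaster gave 1.53 Å, which is 0.04 Å too long. At the saddle point Co5-C2 stands at 2.08 Å; it is 2.06 Å in the first minimum and 2.20 Å in the second minimum. C1-C2 reads 1.41 Å at the saddle, against 1.40 Å in the first minimum and 1.50 Å in the second minimum. Co5-C1 is 2.04 Å at the saddle point and 1.95 Å in the second minimum. At the transition state Co5-C4 comes to 1.80 Å; it is 1.77 Å in the first minimum and 1.75 Å in the second minimum. At the saddle point the angle C1-Co5-H5 comes to 86°, and the angle Co5-H5-C2 measures 84° at the saddle. The alkene starts turned across the bond from Co5 to H5 and has not fully lined up at the saddle point. At the start P6 stands opposite H5 on Co5, and at the end it stands beside H5. At the end H5 and C2 are held by Co5 in an agostic contact, which the drawing omits.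

Worth writing down for later: electronic energies include no zero-point energy, and a hydrogen moves in this step. Forms with the ligands rearranged were not computed. No other reactive group of the molecule was examined. Just this step of the cycle was calculated. The calculation did not choose which carbon ends on cobalt; the drawing set it.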